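`[CoH:4]<-1(<-[CH:5](Cn2c(n[nH]c2=S)-c2sccc2)=[CH2:3]1)(<-[P:2](c1ccccc1)(c1ccccc1)c1ccccc1)(<-[C-]#[O+])<-[C-]#[O+]`

You asked what actually moves in this step, and the answer begins with what stays put. On both sides the same triazole-thione ring, bearing its thiophene ring, hangs from C5 through a methylene link, and nothing in that five-membered ring or its neighbour takes part. Here is the step: `[CoH:4]<-1(<-[CH:5](Cn2c(n[nH]c2=S)-c2sccc2)=[CH2:3]1)(<-[P:2](c1ccccc1)(c1ccccc1)c1ccccc1)(<-[C-]#[O+])<-[C-]#[O+]>>[Co:4](<-[C-]#[O+])(<-[C-]#[O+])(<-[P:2](c1ccccc1)(c1ccccc1)c1ccccc1)[CH2:3][CH2:5]Cn1c(-c2cccs2)n[nH]c1=S`. An arrow in the drawing marks a ligand atom that lends electrons to the metal, and neighbouring carbons with arrows are held side-on as one unit. At the start Co4 carries triphenylphosphine and two carbon monoxide ligands, and the alkene C5-C3 and the hydrogen H4 complete the set on the metal. The step is a hydride shift from cobalt to the inner carbon of a bound alkene. C5-H4 forms, and Co4-H4 and Co4-C5 pass into an agostic contact. On the end side of the drawing, C3 is bonded to Co4, and C5 carries the former H4 and the methylene link. The origin of both energies and geometries is the neural network potential OrbMol v2; OrbMol v2 imitates ωB97M-V/def2-TZVPD, and a small network taught at that level on similar steps corrected geometries and energies alike.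

A drawing of this kind leaves several things open, and each deserves a question. How does the alkene sit against the bond to H4 at the start? At the start the alkene is already lined up with the bond from Co4 to H4. Where does P2 stand on the metal? On Co4, P2 starts beside H4, and at the end it still stands beside H4. Does the metal let go of H4 and C5 at the end? Though it is not drawn, at the end H4 and C5 are still held by Co4, an agostic contact. Which spin state applies? All three points were treated with paired spins, as a singlet. And what about other ligand arrangements, or other reactive groups? One arrangement of the ligands was computed, and no other reactive group of the molecule was examined.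

Now take the shape through the three points, starting with the atoms that carry the change. C5-H4 is 1.63 Å at the saddle and 1.16 Å after the step. Co4-H4 passes from 1.48 Å through 1.50 Å at the saddle to 1.76 Å. Co4-C5 comes to 2.12 Å in the transition structure, against 2.20 Å before the step and 2.22 Å after the step. At the transition state the angle Co4-H4-C5 comes to 85°. Next comes the carbon frame that H4 joins. C5-C3 is 1.37 Å before the step, 1.40 Å in the transition structure and 1.50 Å after the step. Co4-C3 runs from 2.07 Å in the transition state to 1.96 Å after the step. Last, check the ligand that stays on the metal throughout. Before the step Co4-P2 is 2.18 Å, at the transition state 2.21 Å, after the step 2.22 Å.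

That leaves the energies, read in order along the path. Barriers count from the first minimum, in gas-phase electronic energy. The path passes a saddle point 2.2 kcal/mol above the start. The path began from a single initial conformer. Counted from the start, the final form is 5.7 kcal/mol lower, which leaves 7.9 kcal/mol for the reverse step. In one direction, forward or back, the barrier is near the error of the method. Zero-point energy is missing from the electronic energies, while a hydrogen moves in this step. The earlier and later steps of the cycle were left out. The drawing fixed which carbon ends on cobalt, and the calculation did not choose it.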